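`CC(=O)OC[C:9]1=[CH:7][C@H:2](C)[S:5](=O)(=O)[CH2:3]1>>CC(=O)OC[C:9](/[CH:7]=[CH:2]/C)=[CH2:3].O=[S:5]=O`

`C[C@@H:2]1[CH:7]=[C:9](F)[CH2:3][S:5]1(=O)=O>>C/[CH:2]=[CH:7]/[C:9](F)=[CH2:3].O=[S:5]=O`

As drawn, from left to right, either reaction is a cheletropic loss of sulfur dioxide from a 3-sulfolene to a diene.

Both reactants are built on the same five-membered ring, with one sulfur atom and four carbon atoms. S5 carries two oxygen atoms and is bonded to C2 and C3. C2 carries a methyl group and one hydrogen, C3 is a methylene carbon, and C7, with one hydrogen, is joined to C2 and, by the ring double bond, to C9. In both reactions C2-S5 and C3-S5 break, and S5 leaves with its two oxygen atoms. No new bond joins two atoms that were unbonded in the reactant. C7-C9 drops to a single bond, C2-C7 rises to a double bond, and C9-C3 rises to a double bond. The one group that is changed stands on C9: the acetoxymethyl member has there a methylene carbon bearing the ester oxygen, and the fluoro member has a fluorine atom bonded directly to C9. C9 itself keeps all its neighbours and is bonded to C3, an atom that loses its bond to sulfur; C2 is reached from C9 through C7. The products are sulfur dioxide and a diene in which C3 is the methylene end, C9 carries the changed group and C2 carries the methyl group.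

The energies in both media rest on the geometries optimised in the gas phase; the zero of both barriers is the reactant at its lowest located minimum; the numbers compared are electronic energies at B3LYP-D3(BJ)/def2-SVP; no lower barrier is named where the two lie within 1.0 kcal/mol. In the gas phase one finds a barrier of 16.2 kcal/mol for the acetoxymethyl member and of 18.2 kcal/mol for the fluoro member: the two lie 2.0 kcal/mol apart, and the acetoxymethyl member has the lower barrier. The acetoxymethyl member's barrier stands at 18.6 kcal/mol and the fluoro member's at 18.0 kcal/mol in a conductor-like polarizable continuum model of acetonitrile: 0.6 kcal/mol apart, and so too close to call. From the gas phase to the conductor-like model of acetonitrile the acetoxymethyl member's barrier moves by +2.4 kcal/mol and the fluoro member's by -0.2 kcal/mol; taken as the fluoro member's barrier less the acetoxymethyl member's, the gap is +2.0 kcal/mol in the gas phase and -0.6 kcal/mol in the conductor-like model of acetonitrile, a move of 2.6 kcal/mol. Taking the counted pairs of the class together, 397 pairs of 293 reactions, 0.9 kcal/mol is the median size of a barrier's move and 0.7 kcal/mol that of a gap's; eight of ten gaps move by 1.5 kcal/mol or less; 225 of the pairs have a gap that is called in the gas phase: in the conductor-like model of acetonitrile the order is kept in 173 of these, turned round in 1 and too close to call in 51; the count holds this pair too. Turning to a further pair of the class, the gap in the gas phase carries over to the conductor-like model of acetonitrile as it is, within 1.5 kcal/mol in eight cases of ten; against a gap's 0.7 kcal/mol, a barrier's own median move is 0.9 kcal/mol: more, but not twice as much; these numbers leave aside how near the continuum model comes to the truth. With 2.6 kcal/mol, the move of this pair's gap lies beyond the 1.5 kcal/mol that eight of ten keep; the pair's order, called in the gas phase, comes too close to call in the conductor-like model of acetonitrile.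

How often such an estimate holds was counted on some computed cases of the class; for further cases it may hold less often.

The gas-phase barriers are better taken from ωB97M-V/def2-TZVP, which on the same geometries gives 30.7 kcal/mol for the acetoxymethyl member and 31.2 kcal/mol for the fluoro member. By those values the two barriers are too close to rank. In acetonitrile, by the same solvent shifts as above, they become 33.1 kcal/mol for the acetoxymethyl member and 31.0 kcal/mol for the fluoro member, so there the fluoro member has the lower barrier.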